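Student: What does one extra methyl group on the migrating carbon do to this four-membered transition state?

Tutor: Look at the single change between the two structures. In the hydrogen member the reactant is `[H]/N=[C:3](/[O:4][CH3:6])[N:7](C)O`, where C6 is a methyl carbon bonded to O4. In the methyl member the reactant is `[H]/N=[C:3](/[O:4][CH2:6]C)[N:7](C)O`, where one hydrogen on C6 is replaced by a methyl group. The varied group sits directly on an atom that takes part in the bond changes. Reading the drawn structures, C6-N7 forms, C6-O4 breaks and N7-C3 breaks, and the reacting atoms make a ring of four atoms at the transition state. The products are `CN(C)O` or `CCN(C)O`, each beside `N=C=O`.

Three questions are open. How high is each barrier? How long are the two bonds to C6 at each saddle point? How far has each bond changed there?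

A word on conventions comes before any energy: barriers are counted from the reactant as the data set optimised it on its own; unless something else is named they are given in electronic energy, in the gas phase, at B3LYP-D3/TZVP. The energies are the RGD1 data set's own, at B3LYP-D3/TZVP; the set assigned each saddle point to its reaction with a trained classifier and reports no path followed from any of them at a DFT level; bond orders and charges are ours, at B3LYP-D3(BJ)/def2-SVP on the data set's geometries. For the barriers, the calculation finds that from the hydrogen member to the methyl member the barrier in electronic energy at B3LYP-D3/TZVP in the gas phase (above the reactant as the data set optimised it on its own) goes down by 3.7 kcal/mol, from 60.4 kcal/mol to 56.7 kcal/mol.

Now the transition states. The group stands on C6. The bond to ask about next is C6-O4, which holds C6 in the reactant. In the optimised structures, C6-O4 at the transition state of the hydrogen member, 2.09 Å, is shorter than that bond at the transition state of the methyl member, 2.17 Å. To speak of bond change, note that by bond order is meant the Wiberg bond order in the IAO basis, at B3LYP-D3(BJ)/def2-SVP on the data set's geometries. On the share of change: C6-O4 has made 57% of its change in bond order at the transition state of the hydrogen member, and C6-O4 has made 62% of its change in bond order at the transition state of the methyl member. Within the hydrogen member, C6-O4 is further along than N7-C3 at the transition state of the hydrogen member. Within the methyl member, at the transition state of the methyl member, C6-O4 is further along than N7-C3, and at the transition state of the methyl member, C6-N7 is less advanced than C6-O4.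

For the remaining quantities, the two members are about the same in the N7-C3 distance, the share of its change in bond order that C6-N7 has made and the share of its change in bond order that N7-C3 has made, all at the transition state. On the position of the saddle point, the transition state is early in both members. On the energy between the two sides, the reaction energy in electronic energy at B3LYP-D3/TZVP in the gas phase (between the molecules of the two sides, each as the data set optimised it on its own) for the hydrogen member, -8.5 kcal/mol, and that for the methyl member, -7.7 kcal/mol, are about the same.

That leaves the new bond to C6. The computed geometries show that C6-N7 at the transition state of the methyl member, 2.23 Å, is longer than that bond at the transition state of the hydrogen member, 2.15 Å. Does the C6-N7 distance go along with the barrier in this pair? In this pair the lower barrier in electronic energy at B3LYP-D3/TZVP in the gas phase goes with the longer C6-N7 distance at the transition state.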